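In `C[N-:4][N+:1]#[C:3]C(F)(F)F.CCOC(=O)[C:2]#[CH:7]>>CCOC(=O)[c:2]1[c:3](C(F)(F)F)[n:1][n:4](C)[cH:7]1` the bonds that have to be made are C3-C2 and N4-C7, and no atom parts from a partner it holds on the left side. As drawn, from left to right, this step is a 1,3-dipolar cycloaddition of a nitrile imine to an alkyne. The nitrile imine `C[N-:4][N+:1]#[C:3]C(F)(F)F` is a chain of C3, N1 and N4. C3 is triple-bonded to N1 and carries a trifluoromethyl group. N1 bears the formal positive charge and has no substituent, while N4 bears the formal negative charge and a methyl group. The alkyne `[CH:7]#[C:2]C(=O)OCC` is an ethyl ester: C2 carries the ester group, C7 carries a hydrogen, and the triple bond C2-C7 joins them. The product `CCOC(=O)[c:2]1[cH:7][n:4](C)[n:1][c:3]1C(F)(F)F` is a pyrazole, a ring of five atoms that runs C2, C3, N1, N4, C7 and back to C2. The new bond C3-C2 joins the carbon with the trifluoromethyl group to the carbon with the ester group, and these two groups stand on neighbouring ring atoms of the product. The new bond N4-C7 joins the nitrogen with the methyl group to the carbon with the hydrogen. C3-N1 and C2-C7 are triple bonds on the left and ring bonds on the right, with their atoms still joined. N1-N4 is likewise a ring bond on the right. The formal charges on N1 and N4 are absent from the product as drawn.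

Only the level of the energy changes: the geometries are those of B3LYP-D3(BJ)/def2-SVP; the energies are electronic, in the gas phase; a reaction energy is the difference between the separate, relaxed molecules of the two sides. From B3LYP/def2-SVP to B3LYP-D3(BJ)/def2-SVP this step's reaction energy goes from -116.5 kcal/mol to -123.4 kcal/mol; the shift is -6.9 kcal/mol. For this class (384 counted steps), the shift has its median at -7.7 kcal/mol; -9.7 kcal/mol to -5.3 kcal/mol holds eight of ten; this step, one of those counted, lies inside that span. Given a further step of the class, its reaction energy at B3LYP/def2-SVP less 7.7 kcal/mol stands for the one at B3LYP-D3(BJ)/def2-SVP; the margin is 2.4 kcal/mol, as far as that span reaches from the median; the margin is on the shift between the two levels alone, not on how accurate either level is. For this step the rule yields -116.5 kcal/mol less 7.7 kcal/mol, that is -124.2 kcal/mol; the calculation at B3LYP-D3(BJ)/def2-SVP has -123.4 kcal/mol, 0.8 kcal/mol away, inside the margin.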